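The three-atom partner `[CH2:7]=[S+:4][O-:2]` is a short chain: C7, a methylene end, is doubly bonded to S4, and S4 is singly bonded to O2, with a positive formal charge on S4 and a negative one on O2. Its two ends, C7 and O2, are different atoms, and S4 stands between them. The other partner, `FC(F)(F)c1ccc([C:1]#[CH:9])cc1`, has C1 and C9 joined by a triple bond. C1 bears a benzene ring with a trifluoromethyl group para to it, and C9 bears hydrogen alone. The two ends of this triple bond therefore differ as well.

Each end of one partner can meet an end of the other, and the ends can pair in two ways that close a ring. On the substituted carbon at carbon path, C7-C1 forms and O2-C9 forms, to give `FC(F)(F)c1ccc([C:1]2=[CH:9][O:2][S:4][CH2:7]2)cc1`. On the substituted carbon at oxygen path, C7-C9 forms and O2-C1 forms, to give `FC(F)(F)c1ccc([C:1]2=[CH:9][CH2:7][S:4][O:2]2)cc1`. Both products are five-membered rings with S4 next to O2, and in both C1 and C9 are joined by a double bond. C7-S4 drops to a single bond on each path. The benzene ring ends up on a ring carbon bonded to C7 in one product and on a ring carbon bonded to O2 in the other.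

The two paths thus involve the same reacting atoms, and at each transition state these atoms form a ring of five. To compare the two, the bond orders are of Wiberg's kind, in the IAO basis and the charges are IAO charges, at B3LYP-D3(BJ)/def2-SVP. How far has each path come at its transition state? Do the two new bonds keep pace? How high is each barrier?

On the place of the saddle point along the path, the transition state is early in both paths. In the calculation, the two paths are about the same in the mean share of their change in bond order that the two forming bonds have made and the charge on C7, all at the transition state. The contrast lies in the balance between the two new bonds. At the transition state of the substituted carbon at carbon path, O2-C9 and C7-C1 are about equally far along. At the transition state of the substituted carbon at oxygen path, O2-C1 is less advanced than C7-C9. Put side by side, the synchronicity at the transition state of the substituted carbon at oxygen path, 0.53, is smaller than that at the transition state of the substituted carbon at carbon path, 0.97.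

The energies come next. For these, unless something else is named, an energy here is an electronic energy at ωB97M-V/def2-TZVP on geometries from B3LYP-D3(BJ)/def2-SVP in the gas phase, and a barrier is counted from the separated molecules. Set against each other, from the substituted carbon at carbon path to the substituted carbon at oxygen path the barrier in electronic energy above the separated molecules at ωB97M-V/def2-TZVP//B3LYP-D3(BJ)/def2-SVP in the gas phase goes down by 2.8 kcal/mol, from 23.3 kcal/mol to 20.5 kcal/mol. The substituted carbon at oxygen path is favoured over the substituted carbon at carbon path, of the paths computed. The gap can be placed beside a second pair of barriers: the barrier in electronic energy above the separated molecules at B3LYP-D3(BJ)/def2-SVP in the gas phase on the substituted carbon at oxygen path, 9.7 kcal/mol, is lower than that on the substituted carbon at carbon path, 13.0 kcal/mol. The two ring products have energies of their own: the reaction energy in electronic energy between the separate, relaxed molecules of the two sides at ωB97M-V/def2-TZVP//B3LYP-D3(BJ)/def2-SVP in the gas phase on the substituted carbon at carbon path, -51.8 kcal/mol, is higher than that on the substituted carbon at oxygen path, -53.2 kcal/mol.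

Back at the saddle points, the charges show how electron density is shared among the atoms that meet. The two carbons of the former triple bond carry a charge of -0.08 e on C1 at the transition state of the substituted carbon at carbon path and a charge of -0.10 e on C9. Their counterparts are a charge of 0.03 e on C1 at the transition state of the substituted carbon at oxygen path and a charge of -0.21 e on C9. At the oxygen end of the three-atom partner, the charge on O2 at the transition state of the substituted carbon at oxygen path, -0.74 e, is more negative than that at the transition state of the substituted carbon at carbon path, -0.66 e. Does the charge on O2 at the transition state go along with the barrier in this pair?

In this pair the lower barrier in electronic energy above the separated molecules at ωB97M-V/def2-TZVP//B3LYP-D3(BJ)/def2-SVP in the gas phase goes with the more negative charge on O2 at the transition state.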